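A: Start with the atoms as drawn in the 4-chlorophenyl member: `Clc1ccc(C(c2ccc(Cl)cc2)[S@H+:3][SiH2-:5])cc1>>Clc1ccc(C(c2ccc(Cl)cc2)[S:3][SiH3:5])cc1`. S3 has a formal plus charge and bears three partners: H3, Si5 and a carbon that carries two aryl rings. Si5 has a formal minus charge and two hydrogens of its own.

B: And the other member?

A: Here is the 3-chlorophenyl member: `Clc1cccc(C(c2cccc(Cl)c2)[S@H+:3][SiH2-:5])c1>>Clc1cccc(C(c2cccc(Cl)c2)[S:3][SiH3:5])c1`. The labels fall on the same atoms in both. H3 passes from S3 to Si5: Si5-H3 forms and S3-H3 breaks.

B: Where does the one change sit, measured from those atoms?

A: On the rings. Each molecule has two chlorines, one per ring. In the 4-chlorophenyl member each stands para to the ring carbon attached to the carbon on S3; in the 3-chlorophenyl member each stands meta to it. S3, Si5 and H3 carry no chlorine, and the carbon on S3 carries none either. The change is further off than the atoms next to the reacting ones.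

B: Then two questions are open. Does shifting the chlorines around the rings touch the barrier at all? And does it touch the transfer of H3 at the transition state?

A: Energies need their convention: unless something else is named, an energy here is an electronic energy at ωB97M-V/def2-TZVP on geometries from B3LYP-D3(BJ)/def2-SVP in the gas phase and a barrier is counted from the reactant at its lowest located minimum. For the first question, the calculation has this result: going from the 3-chlorophenyl member to the 4-chlorophenyl member lowers the barrier in electronic energy above the reactant at its lowest located minimum at ωB97M-V/def2-TZVP//B3LYP-D3(BJ)/def2-SVP in the gas phase by 1.1 kcal/mol, from 19.0 kcal/mol to 17.9 kcal/mol.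

B: Now the transition states. S3 is the reacting atom bonded to the carbon that carries the rings. The bond to ask about is S3-H3, and then Si5-H3. How long is each, and how far has each come?

A: The bond orders are of Wiberg's kind, in the IAO basis, at B3LYP-D3(BJ)/def2-SVP. Across the pair, the two members are about the same in the Si5-H3 distance, the S3-H3 distance, the mean share of their change in bond order that the two forming and breaking bonds have made and the synchronicity, all at the transition state.

B: And within each member, how do the two bonds stand against each other?

A: Si5-H3 and S3-H3 are about equally far along at the transition state of the 4-chlorophenyl member, and Si5-H3 and S3-H3 are about equally far along at the transition state of the 3-chlorophenyl member.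

B: Where on the path does that point lie?

A: The transition state is central in both members.

B: Where does the step end?

A: At a neutral molecule, drawn here for the 4-chlorophenyl member: `[SiH3:5][S:3]C(c1ccc(Cl)cc1)c1ccc(Cl)cc1`. Si5 now holds three hydrogens, and S3 holds Si5 and the carbon with the rings. As for the energy of the whole step, the reaction energy in electronic energy between the reactant and the product, each at its lowest located minimum at ωB97M-V/def2-TZVP//B3LYP-D3(BJ)/def2-SVP in the gas phase for the 3-chlorophenyl member, -45.9 kcal/mol, and that for the 4-chlorophenyl member, -46.8 kcal/mol, are about the same.

B: And the barriers at the level of the geometries?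

A: There, the barrier in electronic energy above the reactant at its lowest located minimum at B3LYP-D3(BJ)/def2-SVP in the gas phase for the 3-chlorophenyl member, 15.4 kcal/mol, and that for the 4-chlorophenyl member, 14.8 kcal/mol, are about the same.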